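`C=[C:7]=[CH:2][CH:8](N)[CH:5]=O`

Four carbon atoms, C7, C2, C8 and C5, make up the ring in which the bonds change at the saddle point of this step. In the reactant `C=[C:7]=[CH:2][CH:8](N)[CH:5]=O`, the formyl carbon C5 is attached to C8, the carbon that also bears the amino group, and C8 is linked through C2 to the central allene carbon C7. In the product `C=[C:7]([CH:5]=O)/[CH:2]=[CH:8]\N`, the formyl group stands on C7. As drawn, C7-C5 forms and C5-C8 breaks, while C2-C8 rises to a double bond and C7-C2 drops to a single bond. The formyl group thus passes from one end of a three-carbon unit to the other, and the allene becomes a diene that carries the amino group at its terminus.

The saddle point and the minima on both sides of it were optimised at B3LYP-D3(BJ)/def2-SVP in the gas phase. The two other levels considered were applied as single points on those structures. Two questions are open for this case. How does the barrier move when the energy is taken at another level? And how high does it stand at each of them?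

The convention comes before any energy: what follows is electronic energy at B3LYP-D3(BJ)/def2-SVP in the gas phase wherever nothing else is named, with each barrier counted from the minimum at the reactant end of the path.

The shifts are taken one level after another. According to the calculation, set against B3LYP-D3(BJ)/def2-SVP, M06-2X/def2-TZVP//B3LYP-D3(BJ)/def2-SVP raises the barrier, counted from the minimum at the reactant end of the path, by 4.0 kcal/mol, both in electronic energy in the gas phase. For the remaining level, set against B3LYP-D3(BJ)/def2-SVP, ωB97M-V/def2-TZVP//B3LYP-D3(BJ)/def2-SVP raises the barrier, counted from the minimum at the reactant end of the path, by 6.1 kcal/mol, both in electronic energy in the gas phase.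

The barriers themselves come in the same order of levels, and the calculation finds that the barrier in electronic energy above the minimum at the reactant end of the path in the gas phase, always with the saddle point and the minima on both sides as optimised at B3LYP-D3(BJ)/def2-SVP, comes to 49.8 kcal/mol at B3LYP-D3(BJ)/def2-SVP, 53.8 kcal/mol at M06-2X/def2-TZVP and 55.9 kcal/mol at ωB97M-V/def2-TZVP.

What remains is the energy between the two ends of the path. At the level of the geometry the calculation gives a reaction energy of -27.4 kcal/mol in electronic energy between the minima at the two ends of the path at B3LYP-D3(BJ)/def2-SVP in the gas phase. The single points then give a reaction energy of -22.5 kcal/mol in electronic energy between the minima at the two ends of the path at M06-2X/def2-TZVP//B3LYP-D3(BJ)/def2-SVP in the gas phase, and a reaction energy of -22.2 kcal/mol in electronic energy between the minima at the two ends of the path at ωB97M-V/def2-TZVP//B3LYP-D3(BJ)/def2-SVP in the gas phase.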